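Let's start with the groups on the reacting atoms, so look at the reaction as drawn: `CC(=O)[N-:5]/[N+:6](C)=[N:8]/C.CO[C:2](C)=[CH2:4]>>CO[C@:2]1(C)[N:5](C(C)=O)[N:6](C)[N:8](C)[CH2:4]1`. What sits on the three nitrogens of `CC(=O)[N-:5]/[N+:6](C)=[N:8]/C`? N5 carries an acetyl group and a formal negative charge. N6, the middle atom of the chain, carries a methyl group and a formal positive charge. N8 carries a methyl group of its own and is joined to N6 by a double bond. And what about the other molecule, `CO[C:2](C)=[CH2:4]`? C2 carries a methoxy group and a methyl group, while C4 is a methylene end, joined to C2 by a double bond.

So you have a chain of three nitrogens with two ends and a pair of carbons with two ends. Which end meets which? Read the product, `CO[C@:2]1(C)[N:5](C(C)=O)[N:6](C)[N:8](C)[CH2:4]1`. N5, with its acetyl group, is bonded to C2, the carbon with the methoxy group, and N8 is bonded to C4. The chain and the carbon pair have therefore closed into a ring of five atoms: C2, N5, N6, N8 and C4.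

Which bonds must change? You can count them off the drawing. Two bonds form: N8-C4 and N5-C2. N8-N6 drops to a single bond, and C4-C2 drops to a single bond. The formal charges on N5 and N6 are gone, and every ring atom in the product is neutral as drawn. C2 now has four different neighbours: the oxygen of the methoxy group, the methyl group, N5 and C4. All of this happens in one step, through an exo transition state. Endo and exo go by the alkene's methyl group here, and not by its ether group.

How high is that pass? No structure was relaxed in a solvent: each number there rests on single points at the gas-phase geometries and is set against the gas phase; energies are electronic, at B3LYP-D3(BJ)/def2-SVP, the barrier counted from the complex of the two partners; 0.5 kcal/mol or less counts as about the same. The calculation gives this step a barrier of 20.2 kcal/mol in the gas phase. The conductor-like model lowers the barrier by 0.4 kcal/mol in acetonitrile and lowers it by 0.2 kcal/mol in toluene: both count as about the same as in the gas phase. SMD lowers the barrier by 0.5 kcal/mol in acetonitrile and lowers it by 0.7 kcal/mol in toluene: the first counts as about the same as in the gas phase. The conductor-like model and SMD lie within 0.5 kcal/mol of each other in the barrier, for each solvent. By charge is meant the IAO charge. The labelled atoms, as drawn, are N5, N6 and N8 of the nitrogen chain and C2 and C4 of the carbon pair: N8-C4 and N5-C2 form at them, and N8-N6 and C4-C2 each drops to a single bond. Signs aside, the labelled atoms bear 0.28 e less charge at the transition state than at the reactant end of the path. Take 100 steps computed alike whose labelled atoms bear over 0.10 e less charge, signs aside, at the transition state: acetonitrile in the conductor-like model lowers the barrier in 31 of them, leaves it about the same in 35 and raises it in 34; this step is among the 35 with about the same barrier; in SMD acetonitrile leaves this step's barrier about the same.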